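Note to self, start from the drawing: `COC(=O)[N-:9]/[N+:7](C)=[N:3]/C.Cl[C:4]#[CH:2]>>COC(=O)[N:9]1[N:7](C)[N:3](C)[CH:2]=[C:4]1Cl`. N9 carries the ester group and the formal negative charge. N7, in the middle of the three nitrogens, carries a methyl group and the formal positive charge, and N3 at the other end carries the second methyl group. On the alkyne, C4 bears the chlorine and C2 bears the hydrogen. Two bonds form, N3-C2 and N9-C4, and these close a five-membered ring of N9, N7, N3, C2 and C4. N3-N7 drops to a single bond, and C2-C4 drops to a double bond. As drawn, from left to right, this step is a 1,3-dipolar cycloaddition of an azimine to an alkyne.

What would one expect from these structures alone? The forecaster reasoned that the azimine was a high-energy dipole with a small energy gap to a small alkyne. It reasoned that the ester group would make N9 somewhat less nucleophilic, and it expected the methyl groups to hinder the approach a little. It concluded that the transition state should be easy to reach. The forecaster argued that trading the pi bonds for two new sigma bonds would release energy, and it thought the instability of the azimine would add to that release. It expected the ester group to temper the release slightly, and it expected the chlorine to contribute little.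

Now the height of the step. Unless something else is named, an energy here is an electronic energy at ωB97M-V/def2-TZVP on geometries from B3LYP-D3(BJ)/def2-SVP in the gas phase, and a barrier is counted from the separated molecules. The climb to the saddle point comes to a barrier of 12.1 kcal/mol in electronic energy above the separated molecules at ωB97M-V/def2-TZVP//B3LYP-D3(BJ)/def2-SVP in the gas phase. The blind forecast of 14.0 kcal/mol for the barrier in electronic energy above the separated molecules at ωB97M-V/def2-TZVP//B3LYP-D3(BJ)/def2-SVP in the gas phase lies 1.9 kcal/mol over the calculated value and counts as a hit.

Next, the other kinds of energy, one rung at a time, keeping the same zero. The next rung carries a barrier of 13.0 kcal/mol in electronic energy with zero-point energy above the separated molecules at ωB97M-V/def2-TZVP//B3LYP-D3(BJ)/def2-SVP in the gas phase. Then comes a barrier of 12.3 kcal/mol in enthalpy above the separated molecules at ωB97M-V/def2-TZVP//B3LYP-D3(BJ)/def2-SVP in the gas phase. The step after that brings a barrier of 24.6 kcal/mol in free energy (harmonic, 1 atm) above the separated molecules at ωB97M-V/def2-TZVP//B3LYP-D3(BJ)/def2-SVP in the gas phase. Treating the low modes differently gives a barrier of 24.7 kcal/mol in free energy (low modes after Grimme, 1 atm) above the separated molecules at ωB97M-V/def2-TZVP//B3LYP-D3(BJ)/def2-SVP in the gas phase. For dissolved species the standard state is a molar reference concentration of each species instead of a reference pressure of gas. The top rung stands at a barrier of 22.8 kcal/mol in free energy (low modes after Grimme, 1 M) above the separated molecules at ωB97M-V/def2-TZVP//B3LYP-D3(BJ)/def2-SVP in the gas phase.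

Everything so far starts from the separated molecules. The other zero is the minimum at the reactant end of the path, the complex of the two partners. From there the calculation has a barrier of 16.8 kcal/mol in electronic energy above the complex of the two partners at ωB97M-V/def2-TZVP//B3LYP-D3(BJ)/def2-SVP in the gas phase. The matching figure on the top rung is a barrier of 19.0 kcal/mol in free energy (low modes after Grimme, 1 M) above the complex of the two partners at ωB97M-V/def2-TZVP//B3LYP-D3(BJ)/def2-SVP in the gas phase. How far apart do the two zeros lie? Counted from the complex of the two partners the barrier in electronic energy at B3LYP-D3(BJ)/def2-SVP in the gas phase is 7.0 kcal/mol higher than counted from the separated molecules. Keep basis-set superposition in mind: with a double-zeta basis, partners that sit close use each other's basis functions, so the complex and the saddle point both come out a few kcal/mol too low relative to the separated molecules.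

Last, where the step leads. The path ends with a reaction energy in electronic energy between the minima at the two ends of the path at ωB97M-V/def2-TZVP//B3LYP-D3(BJ)/def2-SVP in the gas phase that comes to -52.7 kcal/mol. The same path shows a reaction energy in electronic energy between the minima at the two ends of the path at B3LYP-D3(BJ)/def2-SVP in the gas phase that comes to -51.7 kcal/mol. The step delivers a reaction energy in electronic energy between the separate, relaxed molecules of the two sides at ωB97M-V/def2-TZVP//B3LYP-D3(BJ)/def2-SVP in the gas phase that comes to -64.3 kcal/mol. The blind forecast of -45.0 kcal/mol for the reaction energy in electronic energy between the separate, relaxed molecules of the two sides at ωB97M-V/def2-TZVP//B3LYP-D3(BJ)/def2-SVP in the gas phase lies 19.3 kcal/mol over the calculated value.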